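Step to keep in mind: `N#CC[N:7]=[N+:3]=[N-:2].C1CC[C:5](=[CH2:1])C1>>N#CC[N:7]1[N:3]=[N:2][CH2:1][C:5]12CCCC2`. N7, the substituted end of the azide, carries a methylene group, and that methylene bears the cyano group. N2 is the bare terminal nitrogen, with N3 between the two. On the alkene, C5 sits in a ring of five carbons and C1 is a plain methylene end.

As drawn, from left to right, this step is a 1,3-dipolar cycloaddition of an azide to an alkene.

Reading the drawing: N7-C5 and N2-C1 are the two new bonds, and C5-C1 drops to a single bond, as does N7-N3. The product has a new five-membered ring, and C5 becomes the spiro carbon it shares with the old ring.

The saddle point and the minima on both sides were optimised at B3LYP-D3(BJ)/def2-SVP, and the reacting atoms at the saddle point form a ring of five atoms. Every other level here is a single point on those geometries. So what is open: how high is the barrier at the geometry's own level, what do the other levels give on the same structures, and how far apart do those numbers lie?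

The setting, unless another is named: electronic energy, B3LYP-D3(BJ)/def2-SVP, the gas phase, with a barrier measured from the separated molecules. The starting figure for this step is a barrier that comes to 11.5 kcal/mol above the separated molecules, in electronic energy at B3LYP-D3(BJ)/def2-SVP in the gas phase. Leaving out the dispersion term brings a barrier that comes to 19.8 kcal/mol above the separated molecules, in electronic energy at B3LYP/def2-SVP//B3LYP-D3(BJ)/def2-SVP in the gas phase. Changing the basis set instead brings a barrier that comes to 15.7 kcal/mol above the separated molecules, in electronic energy at B3LYP-D3(BJ)/def2-TZVP//B3LYP-D3(BJ)/def2-SVP in the gas phase. Another functional on that basis set brings a barrier that comes to 21.3 kcal/mol above the separated molecules, in electronic energy at M06-2X/def2-TZVP//B3LYP-D3(BJ)/def2-SVP in the gas phase. A third one brings a barrier that comes to 19.9 kcal/mol above the separated molecules, in electronic energy at ωB97X-D/def2-TZVP//B3LYP-D3(BJ)/def2-SVP in the gas phase.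

Now the reaction energies, in the same order. The geometry's own level has a reaction energy of -30.3 kcal/mol between the separate, relaxed molecules of the two sides, in electronic energy at B3LYP-D3(BJ)/def2-SVP in the gas phase. Next comes a reaction energy of -21.8 kcal/mol between the separate, relaxed molecules of the two sides, in electronic energy at B3LYP/def2-SVP//B3LYP-D3(BJ)/def2-SVP in the gas phase. The calculation then has a reaction energy of -23.2 kcal/mol between the separate, relaxed molecules of the two sides, in electronic energy at B3LYP-D3(BJ)/def2-TZVP//B3LYP-D3(BJ)/def2-SVP in the gas phase. The fourth entry is a reaction energy of -29.6 kcal/mol between the separate, relaxed molecules of the two sides, in electronic energy at M06-2X/def2-TZVP//B3LYP-D3(BJ)/def2-SVP in the gas phase. The last one is a reaction energy of -30.5 kcal/mol between the separate, relaxed molecules of the two sides, in electronic energy at ωB97X-D/def2-TZVP//B3LYP-D3(BJ)/def2-SVP in the gas phase.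

Back to the barrier: how large is each shift against the geometry's own level? For the dispersion term, at B3LYP-D3(BJ)/def2-SVP, in electronic energy, the D3(BJ) dispersion term lowers the barrier, counted from the separated molecules, by 8.3 kcal/mol. For the basis set, from B3LYP-D3(BJ)/def2-SVP to B3LYP-D3(BJ)/def2-TZVP//B3LYP-D3(BJ)/def2-SVP the barrier, counted from the separated molecules, rises by 4.2 kcal/mol; both barriers are in electronic energy in the gas phase. Turning to the second functional, from B3LYP-D3(BJ)/def2-SVP to M06-2X/def2-TZVP//B3LYP-D3(BJ)/def2-SVP the barrier, counted from the separated molecules, rises by 9.8 kcal/mol; both barriers are in electronic energy in the gas phase. And for the third, from B3LYP-D3(BJ)/def2-SVP to ωB97X-D/def2-TZVP//B3LYP-D3(BJ)/def2-SVP the barrier, counted from the separated molecules, rises by 8.4 kcal/mol; both barriers are in electronic energy in the gas phase.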